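Which bonds form and which break? The first reaction and the second reaction, in that order: `O=CN1C[CH:12]([OH:9])[CH2:11]1>>O=CN(C[CH:12]=[O:9])[CH3:11]` and `CC1N[C:10](=O)[N:3](C)[N:5]=[CH:8]1>>CC1N[C:10](=O)[CH:8]1/[N:5]=[N:3]/C`.

Take the first reaction. Here C11-H9 forms, O9-H9 breaks and C12-C11 breaks, while O9-C12 rises to a double bond. That makes one bond made and two bonds lost. In the second reaction C10-C8 forms and N3-C10 breaks, N3-N5 rises to a double bond, and C8-N5 drops to a single bond. That makes one bond made, one bond lost, and two bonds that change order.

Now the molecules, slowly. The reactant of the first reaction is a saturated ring of four atoms, one nitrogen and three carbons. The nitrogen carries a formyl group, so it is an amide nitrogen. Going round the ring from that nitrogen: a plain methylene, then C12, then C11, a second methylene that closes back onto the nitrogen. C12 bears one hydrogen and the hydroxy group, with O9 as its oxygen and H9 as its hydrogen. No charge is drawn anywhere.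

The product of the first reaction has no ring. C12-C11 breaks, and that is a ring bond, so the four-membered ring opens into a chain. The nitrogen keeps its formyl group and both of its carbon neighbours. C11 stays on the nitrogen and now carries H9 beside its two old hydrogens, so that methylene has become a methyl group. C12 keeps its plain methylene neighbour and its own hydrogen, and O9 is now a carbonyl oxygen: the alcohol carbon has become an aldehyde carbon. New at the end are the aldehyde group and the methyl group on nitrogen; gone are the ring and the hydroxy group. Seen from H9, the hydrogen walks from O9 to C11. At the transition state O9, H9, C11 and C12 make up a ring of four atoms.

Counting bonds to hydrogen in this drawing gives seven on each side of the arrow. In the reactant: one on the formyl carbon, two on the plain methylene, one on C12, two on C11, one on O9. In the product the one on O9 is gone and C11 has a third.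

The reactant of the second reaction is a six-membered ring holding three nitrogens and three carbons. Going round: a carbon bearing a methyl group, a nitrogen bearing a hydrogen, C10 with its carbonyl oxygen, N3 bearing the other methyl group, N5, and C8, which bears one hydrogen and closes back onto the methyl-bearing carbon. C8 and N5 are joined by a double bond in the drawing. C10 sits between two nitrogens, so it is a urea carbon.

In the product C10-C8 forms and closes a four-membered ring: C10, C8, the methyl-bearing carbon and the nitrogen that bears a hydrogen. N3-C10 breaks, and that opens the six-membered ring. The new ring is a cyclic amide, with C10 still holding its carbonyl oxygen and that ring nitrogen. Outside the ring C8 now carries a chain: N5, double-bonded to N3, and N3 with its methyl group, an azo unit. New at the end are the azo unit and the four-membered ring; gone are the urea unit and the carbon-nitrogen double bond. Seen from C10, the carbonyl carbon trades N3 for C8. At the transition state C10, N3, N5 and C8 make up a ring of four atoms.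

Nine bonds to hydrogen stand on each side of this arrow: three on each methyl group, one on the methyl-bearing ring carbon, one on the ring nitrogen, one on C8. The arrow leaves all nine in place.

The two drawings share several things. Each has one molecule on the left and one on the right, neither shows a charge, each has a ring of four reacting atoms at its transition state, and each has an amide-type carbonyl group on both sides of the arrow. They part ways in plenty too. The first reaction ends with no ring, the second with a ring. The first holds one nitrogen, the second three. The first ends with a new carbon-oxygen double bond, the second with a new nitrogen-nitrogen double bond. And the atom that changes partners is a hydrogen in the first and a carbon in the second.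

For the pairing itself, in the first reaction a hydrogen is among the atoms whose bonds form or break, in the second reaction none is; both start from one molecule and end as one; the two are paired because their electronic barriers lie within 5.0 kcal/mol, their heavy atoms within three, they share no molecule and are not of one class.

The level is ωB97M-V/def2-TZVP on geometries from B3LYP-D3(BJ)/def2-SVP in the gas phase throughout; each barrier is counted from the minimum at the reactant end of the path. Zero-point and thermal terms come from a frequency calculation at B3LYP-D3(BJ)/def2-SVP, at 298.15 K.

The barrier of the first reaction, kind by kind, in kcal/mol: 79.4 (electronic energy), 74.9 (with zero-point energy), 74.8 (enthalpy), 75.3 (free energy, harmonic, 1 atm), 75.1 (free energy, low modes after Grimme, 1 M).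

From electronic energy to free energy, the second reaction's barrier in kcal/mol reads 79.5 (electronic energy), 76.5 (zero-point energy added), 76.6 (enthalpy), 76.8 (free energy, harmonic, 1 atm), 76.4 (free energy, low modes after Grimme, 1 M).

Each drawing has a single molecule on its left side. From 1 atm to 1 M neither free-energy barrier moves: in each reaction one species becomes one saddle point. Apart from the standard state, the last step moves the first reaction's barrier by about -0.1 and the second's by about -0.4 kcal/mol: the low modes' treatment after Grimme.

The two barriers, within 1.0 kcal/mol of each other in electronic energy, lie 1.3 kcal/mol apart in free energy (low modes after Grimme, 1 M), the second reaction's the higher. Zero-point energy gives -1.5, the step to enthalpy -0.2, the step to free energy +0.3 and the last step +0.2 kcal/mol to the first reaction's barrier less the second's: in sum -1.2 kcal/mol, from -0.1 kcal/mol in electronic energy to -1.3 kcal/mol in free energy (low modes after Grimme, 1 M); a plus raises the first reaction's barrier against the second's. Of the four steps zero-point energy moves the gap most; that step leads in 74 of every 100 pairs of this kind (a hydrogen at the changing bonds in one reaction alone; both from one molecule to one) drawn as this one is, computed alike, in which one step leads at all. Adding zero-point energy moves the first reaction's barrier by -4.5 and the second reaction's by -3.0 kcal/mol: the first reaction's step is the lower by 1.5 kcal/mol.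

O9-H9 breaks in the hydroxy group on C12, the ring carbon flanked by C11 and the other ring methylene. Above 2,500 cm-1 the first reaction has seven modes in the reactant and six at the saddle point, the second nine and nine; in both the first count equals the number of bonds to hydrogen atoms; the first reaction has one such mode fewer at its saddle point and one bond to hydrogen that breaks, O9-H9; the second reaction has none fewer and none that breaks.

Set the bonds to hydrogen in the two drawings apart from everything else: of the two zero-point steps the modes above 2,500 cm-1 give -5.6 in the first reaction and -0.3 kcal/mol in the second, 5.3 kcal/mol apart, the lower in the first reaction; all other modes together give +1.1 in the first and -2.7 kcal/mol in the second.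

Now the pair as drawn, a hydrogen changing partners in the ring opening and a carbon changing partners in the ring contraction: in this pair, as in 79 of 100 of its kind, the lower zero-point step is that of the reaction with a hydrogen among the atoms whose bonds form or break; here every pair of the kind is counted, whichever step leads, and only the two zero-point steps are compared. Stretches of bonds to hydrogen make up the modes above 2,500 cm-1; the first reaction's saddle point has one such stretch fewer than the reactant, that of the bond to hydrogen that breaks, and that stretch's zero-point energy comes off the barrier; of the 5.3 kcal/mol that the modes above 2,500 cm-1 put between the two zero-point steps, all other modes together take back 3.8 kcal/mol.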